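Let us begin with what sits where in `O[C-:9]=[NH2+:5].C[CH:8](C)[N:7]=[C:3]=O>>C[CH:8](C)[C:3](=O)/[N:7]=[C:9](\O)[NH2:5]`. On the left, C9 carries a hydroxy group and a double bond to N5, which holds two hydrogens. C9 bears the formal minus charge and N5 the formal plus charge. In the second molecule, an isocyanate, N7 carries an isopropyl group through C8, and C3 has double bonds to N7 and to an oxygen.

On the right, the isopropyl group stands on C3, now a carbonyl carbon. N7 links that carbonyl to C9, which keeps its hydroxy group and holds N5 as an amino group. So two bonds form, C9-N7 and C8-C3, and one breaks, C8-N7. C9-N5 drops to a single bond, and C3-N7 drops to a single bond.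

All of this belongs to one step, with one saddle point. That saddle point and the minima on both sides were optimised at B3LYP-D3(BJ)/def2-SVP, and every other level here is a single point on those geometries. How high is the barrier of this step? And how far does its number differ from one level to the next?

The level is B3LYP-D3(BJ)/def2-SVP in the gas phase and the energies are given in electronic energy, unless something else is named; a barrier is counted from the separated molecules. We write the shifts on the board first, level by level. At B3LYP-D3(BJ)/def2-SVP, in electronic energy, the D3(BJ) dispersion term lowers the barrier, counted from the separated molecules, by 3.5 kcal/mol. For the next single point, set against B3LYP-D3(BJ)/def2-SVP, M06-2X/def2-TZVP//B3LYP-D3(BJ)/def2-SVP raises the barrier, counted from the separated molecules, by 4.4 kcal/mol, both in electronic energy in the gas phase. For the last single point, set against B3LYP-D3(BJ)/def2-SVP, ωB97M-V/def2-TZVP//B3LYP-D3(BJ)/def2-SVP raises the barrier, counted from the separated molecules, by 4.6 kcal/mol, both in electronic energy in the gas phase.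

Now the barriers themselves, in the same order. We start the column with a barrier in electronic energy above the separated molecules at B3LYP-D3(BJ)/def2-SVP in the gas phase that comes to 58.5 kcal/mol. The next entry is a barrier in electronic energy above the separated molecules at B3LYP/def2-SVP//B3LYP-D3(BJ)/def2-SVP in the gas phase that comes to 62.0 kcal/mol. Beneath it we write a barrier in electronic energy above the separated molecules at M06-2X/def2-TZVP//B3LYP-D3(BJ)/def2-SVP in the gas phase that comes to 62.9 kcal/mol. The bottom line of the column is a barrier in electronic energy above the separated molecules at ωB97M-V/def2-TZVP//B3LYP-D3(BJ)/def2-SVP in the gas phase that comes to 63.1 kcal/mol.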